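`C[c:7]1[cH:3][c:2](O)[nH][cH:4]1`

A hydroxy group on C2, a methyl group on C7 and the ring nitrogen between C2 and C4 are the neighbours of the reacting atoms in `C[c:7]1[cH:3][c:2](O)[nH][cH:4]1>>C[C:7]1=[CH:3][C@@:2]2(O)N[C@@H:4]12`. A class means here the same pattern of bonds that form, break or change their order, between the same elements; its members are steps of two public data sets, computed anew. The reactant `C[c:7]1[cH:4][nH][c:2](O)[cH:3]1` is a substituted pyrrole, a five-membered ring of four carbon atoms and one nitrogen atom, running from C2 through C3, C7 and C4 to the nitrogen and back to C2. C3 and C4 each bear one hydrogen atom, the nitrogen bears one as well, and C2 and C7 bear none. C2 and C4 are the two carbon atoms attached to the nitrogen, and as drawn they share no bond. The step joins them: C2-C4 forms across the ring, and this is the one new bond. No bond breaks, and every hydrogen atom stays on the atom that bears it in the reactant. The remaining changes lie in the carbon skeleton: C2-C3 drops to a single bond, C7-C3 rises to a double bond, and C7-C4 drops to a single bond. Both carbon-nitrogen bonds of the ring remain. The product `C[C:7]1=[CH:3][C@@:2]2(O)N[C@@H:4]12` holds two new rings that share the new C2-C4 bond: a three-membered ring of C2, C4 and the nitrogen, and a four-membered ring of C2, C3, C7 and C4 with its double bond between C7 and C3. C2 now bears the hydroxy group, the nitrogen, C3 and C4, and C4 bears its hydrogen atom, the nitrogen, C2 and C7. On geometries from B3LYP-D3(BJ)/def2-SVP throughout: electronic energies in the gas phase, with barriers from the minimum at the reactant end of the path. This step's barrier reads 94.1 kcal/mol at M06-2X/def2-TZVP and 92.9 kcal/mol at ωB97M-V/def2-TZVP, a move by -1.2 kcal/mol. The class's own record, 60 steps computed alike: a median move of -1.2 kcal/mol, eight of ten from -1.9 kcal/mol to -0.7 kcal/mol: this step lies inside that span. The barrier at M06-2X/def2-TZVP with the class's median added came within 0.7 kcal/mol of the barrier at ωB97M-V/def2-TZVP in eight of ten or more of these steps: allow for as much on a next step of the class. For this step the sum is 92.9 kcal/mol and the barrier at ωB97M-V/def2-TZVP 92.9 kcal/mol: 0.0 kcal/mol apart, within the allowance; taken as it is, the barrier at M06-2X/def2-TZVP misses that at ωB97M-V/def2-TZVP by 1.2 kcal/mol; this step is itself among the 60 steps counted.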